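Student: When the silyl azide adds to vinyl acetate, what do the two new bonds do along the way from the partners to the ring?

Start with what the drawn structures show. The azide is `C[Si](C)(C)[N:2]=[N+:5]=[N-:3]`. Its three nitrogens stand in a row: N2 carries the trimethylsilyl group, N5 is the middle atom with the formal positive charge, and N3 is the free end with the formal negative charge. The alkene is `CC(=O)O[CH:1]=[CH2:6]`. Here C1 is the carbon that bears the acetoxy oxygen, and C6 is the unsubstituted methylene end. The product is `CC(=O)O[C@@H:1]1[N:3]=[N:5][N:2]([Si](C)(C)C)[CH2:6]1`, a ring of five atoms as drawn, in which the silyl group still sits on N2 and the acetoxy group still sits on C1.

Comparing the two sides tells us which bonds must change. N2-C6 forms, joining the silylated nitrogen to the methylene carbon. N3-C1 forms, joining the terminal nitrogen to the oxygen-bearing carbon. C6-C1 drops to a single bond, and N2-N5 drops to a single bond as well. The formal charges on N5 and N3 are gone in the product. At the transition state the reacting atoms form a ring of five atoms.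

That leaves several things open. Do the two new bonds change together or one after the other? Where on the path does the transition state lie? How high is the barrier?

To follow the path we need two conventions. For the energies, the level is B3LYP-D3(BJ)/def2-SVP in the gas phase and the energies are given in electronic energy, unless something else is named; a barrier is counted from the complex of the two partners. For the bonding, the bond orders are of Wiberg's kind, in the IAO basis.

Now walk from the reactant end. The things to look at are the two gaps, from N2 to C6 and from N3 to C1, each with its bond order, and the energy that goes with them. On the way up, at 26% of the stretch of the path in which the bonds change the electronic energy at B3LYP-D3(BJ)/def2-SVP in the gas phase is 19.8 kcal/mol above the complex of the two partners, with N2-C6 at 2.27 Å (bond order 0.17), N3-C1 at 2.31 Å (0.16).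

Where does the top of the path come? In the calculation, the transition state lies at 47% of the stretch of the path in which the bonds change. Its height comes out as a barrier of 24.4 kcal/mol in electronic energy above the complex of the two partners at B3LYP-D3(BJ)/def2-SVP in the gas phase. A single-point energy on the same geometries gives a barrier of 27.1 kcal/mol in electronic energy above the complex of the two partners at ωB97M-V/def2-TZVP//B3LYP-D3(BJ)/def2-SVP in the gas phase.

Next, look at the same two contacts on the product side of the top, and again read length, bond order and energy side by side. There, at 77% of the stretch of the path in which the bonds change the electronic energy at B3LYP-D3(BJ)/def2-SVP in the gas phase is 10.1 kcal/mol above the complex of the two partners, with N2-C6 at 1.76 Å (bond order 0.79), N3-C1 at 1.81 Å (0.76).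

What remains is your question about the sequence of the two new bonds, one at the silyl-bearing nitrogen and one at the acetoxy-bearing carbon. Followed over the whole stretch, along the path N2-C6 and N3-C1 change together.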